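The ring of atoms in which the bonds change belongs to this reaction: `C/[N:6]=[CH:9]/C[NH:3][C:7]#N>>C[N:6]([C:7]#N)[C@H:9]1C[NH:3]1`. The class of this step gathers steps that start from one molecule, drawn from a public data set and recomputed at one level, in each of which, as here, two carbon-nitrogen bonds form, a carbon-nitrogen bond breaks and a carbon-nitrogen double bond becomes a single bond. Membership goes by the changing bonds and by which of them share an atom, not by what else the molecule bears; the largest member has 10 non-hydrogen atoms.

Which atoms make up that ring? At the saddle point the reacting atoms N3, C7, N6 and C9 form a ring of four atoms.

What does the reactant bring to those four atoms? It is an open chain in which one methylene carbon joins an imine to a cyanamide. On the imine side, N6 bears a methyl group and a double bond to C9, and C9 bears one hydrogen and the methylene carbon. On the cyanamide side, N3 bears the methylene carbon, one hydrogen and the cyano group, whose carbon is C7.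

Which bonds change? N3-C9 forms. N3-C7 breaks and N6-C7 forms, which gives the cyano group a new nitrogen partner. C9-N6 drops to a single bond.

What is new in the product? It is an aziridine, with a three-membered ring of N3, C9 and the methylene carbon. N3 now bears one hydrogen and its two ring bonds. N6, attached to the ring at C9, now bears the cyano group beside its methyl group.

In this class one molecule passes through the saddle point; level, geometries and harmonic frequencies: B3LYP-D3(BJ)/def2-SVP, gas phase; both barriers count from the minimum at the reactant end of the path. Vibrations keep half a quantum each even at absolute zero: the zero-point energy; its change on the way to the saddle point goes into the barrier. This step's barrier is 74.0 kcal/mol in electronic energy and 72.7 kcal/mol with zero-point energy: a correction of -1.3 kcal/mol. 97 of this class's steps give a median correction of -1.9 kcal/mol; their middle four fifths span -3.4 kcal/mol to -1.0 kcal/mol; the step told here lies inside that range. A margin of 1.5 kcal/mol around the electronic barrier less 1.9 kcal/mol took in at least four in five of these steps: keep it for a further step. Applied here the rule yields 72.1 kcal/mol, the calculation 72.7 kcal/mol; that leaves 0.6 kcal/mol, which is inside the margin.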